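Study notes, start from the drawing: `c1cc([N:5]=[C:8]=[N:1]c2ccoc2)co1.C[C:10](=[O:3])[OH:2]>>C[C:10]([O:3]/[C:8]([NH:5]c1ccoc1)=[N:1]\c1ccoc1)=[O:2]`. C8 is the central carbon of the carbodiimide, bonded to N5 and N1, and each of those nitrogens carries a furan ring through a ring carbon. On the acid, C10 bears a methyl group, the carbonyl oxygen O3 and the hydroxyl oxygen O2, and H2 sits on O2. As drawn, from left to right, this step is an addition of a carboxylic acid to a carbodiimide over a ring of six, giving the O-acylisourea. Read off the two sides, N5-H2 and C8-O3 form and O2-H2 breaks. As drawn, N5-C8 drops to a single bond, C10-O2 rises to a double bond and O3-C10 drops to a single bond. N1 stays on C8 and takes no hydrogen.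

The forecaster reasoned that both partners were bifunctional, so the two changes could run through one cyclic arrangement. It reasoned that the acid would already hold on to N5 in the complex. The forecaster thought this preorganisation and the cyclic relay would keep the barrier down. The forecaster pictured the proton as the lightest and most mobile participant, so N5-H2 should change before C8-O3. Its transfer to N5 was thought to concentrate electrophilicity at C8. The forecaster expected a single passage over one transition state with no discrete intermediate. That transition state should be central.

Now to the calculation. Barriers are counted from the complex of the two partners; unless something else is named they are given in electronic energy, in the gas phase, at B3LYP-D3(BJ)/def2-SVP. By bond order is meant the Wiberg bond order in the IAO basis. Labels to watch on the way: N5-H2, C8-O3 and O2-H2. 3% into the stretch of the path in which the bonds change, the electronic energy at B3LYP-D3(BJ)/def2-SVP in the gas phase stands at 5.8 kcal/mol above the complex of the two partners; N5-H2 is 1.71 Å long (bond order 0.15), C8-O3 is 2.49 Å long (0.04), O2-H2 is 1.00 Å long (0.70).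

Where does the transition state lie? The transition state lies at 50% of the stretch of the path in which the bonds change. The blind forecast that the transition state would be central holds: judged by how far the bond changes have come at the transition state, 43% on average (under 40% early, over 60% late), the transition state is central; the per cent of the stretch says where it lies on the way, which is another measure. The calculation has an 18.2 kcal/mol barrier in electronic energy above the complex of the two partners at ωB97M-V/def2-TZVP//B3LYP-D3(BJ)/def2-SVP in the gas phase. The path itself carries a 15.8 kcal/mol barrier in electronic energy above the complex of the two partners at B3LYP-D3(BJ)/def2-SVP in the gas phase. The blind forecast of 15.0 kcal/mol for the barrier in electronic energy above the complex of the two partners at B3LYP-D3(BJ)/def2-SVP in the gas phase came out 0.8 kcal/mol too low, which counts as a hit.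

How do N5-H2 and O2-H2 move relative to each other? Along the path N5-H2 and O2-H2 change together. And how do N5-H2 and C8-O3 compare in sequence? The blind forecast that N5-H2 would change before C8-O3 along the path stays open: the calculation does not settle it. For the shape of the path, the forecast that the path would run in one stage holds: the path runs in one stage.

The bonds to look at next are C8-O3 and O2-H2. 98% into the stretch of the path in which the bonds change, the electronic energy at B3LYP-D3(BJ)/def2-SVP in the gas phase stands at 1.6 kcal/mol below the complex of the two partners; N5-H2 is 1.02 Å long (bond order 0.78), C8-O3 is 1.45 Å long (0.87), O2-H2 is 1.66 Å long (0.10). The point at 98% of that stretch is not the path's end: its energy stands 5.0 kcal/mol above the minimum at the product end of the path. The step comes with a reaction energy of -6.6 kcal/mol in electronic energy between the minima at the two ends of the path at B3LYP-D3(BJ)/def2-SVP in the gas phase.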